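`[C@H:4]1([CH2:6][CH2:1][C@H:3]([CH2:5][CH2:8]1)[CH2:2]N([C@H](CCC(F)(F)F)C(N)=O)S(=O)(=O)c1ccc(Cl)cc1)[C:7]#N`

Start at the chlorine on the aromatic ring and walk inward: the sulfonyl group comes next, then the sulfonamide nitrogen. That nitrogen holds a carbon bearing a primary amide and a trifluoropropyl chain, and it also holds the methylene C2. From C2 the walk steps onto C3, a member of the saturated ring, whose atoms run C4-C8-C5-C3-C1-C6 and back to C4. On the far side of that ring, C4 carries the nitrile through C7. This ring is the moving part, and the side chain beyond C2 is the passenger. What happens here is a cyclohexane ring moving out of its chair. In the chair, C7 on C4 is axial and C2 on C3 is axial. The path starts from this chair, which need not be the lower one. OrbMol v2 (a neural network potential) yielded both geometries and energies.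

The forecaster saw both ring substituents pointing axial and took the starting chair for the trans isomer in its poorer form, already strained at the reference point. It judged that C2, the methylene leading to the sulfonamide nitrogen, paid for gauche contacts with axial hydrogens on the ring, while the slim cyano group on C4 added little. Starting from the parent cyclohexane, it reasoned that leaving the chair would relieve this crowding and pull down both the barrier and the end point. Relief seemed only partial at the transition state, where torsional strain ruled and the ring was half flattened, so the barrier was pictured as dropping only a little. Further along, the substituents could reach pseudo-equatorial or isoclinal positions, so the forecaster looked for fuller relief and a bigger drop at the end point. It took the sulfonamide, amide and trifluoropropyl side chain as riding along, and it saw the cyano group pointing away, with no new attraction to the amide across the ring. The motion stayed uphill in its view, at a modest net cost.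

Now for what the calculation gave on the same ring. From the chair the ring goes over to a twist-boat. The potential imitates ωB97M-V in def2-TZVPD. In the chair the total pucker of the ring is 0.55 Å, at the transition state 0.54 Å, in the twist-boat 0.75 Å. The zero is the first minimum, in gas-phase electronic energy. The path crosses a barrier of 11.0 kcal/mol. The path began from one initial conformer. The guess for the barrier, 9.3 kcal/mol, ended up 1.7 kcal/mol too low. Counted from the start, the final form is 5.6 kcal/mol higher. On the end minus the start the forecaster offered 3.9 kcal/mol, which is 1.7 kcal/mol too low. From there the ring faces 5.4 kcal/mol for the reverse step. The step ends before the inverted chair, which was not computed.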